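The drawn structures come first: `O(c1ccc(cc1)/C=C1\C(=O)NC(=O)S1)C[C:1]#[CH:2].O(C)c1ccc(cc1)[N:9]=[N+:4]=[N-:7]>>N1C(=O)S/C(=C/c2ccc(cc2)OC[c:1]2[cH:2][n:7][n:4][n:9]2-c2ccc(cc2)OC)C1=O`. On the left, the substrate carries a terminal alkyne, C1 and C2, with C1 bonded to a methylene group. That methylene group leads through an ether oxygen to a benzene ring. At the opposite position of that ring, a carbon-carbon double bond joins it to a five-membered ring holding sulfur, nitrogen and two carbonyl groups. The anisyl azide has a methoxy group on its benzene ring, and opposite that group stands the chain of three nitrogens: N9 on the ring, N4 in the middle and N7 at the terminus. On the right, C1 bears the methylene group and N9 bears the methoxy-substituted ring. Two bonds form, C2-N7 and C1-N9. The product holds a new five-membered ring of two carbons and three nitrogens. The reaction is a cycloaddition of an azide to a terminal alkyne that gives the 1,5-triazole.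

The forecaster had the structures, the changing bonds, the method and what was asked, and no number. It judged the alkyne to be only weakly polarised. It reasoned that the oxygen-bearing methylene group would withdraw electrons mildly, and it judged the distant five-membered ring too remote to act on C1 and C2. The forecaster expected the methoxy group to enrich the azide slightly, and it thought this would change little. It concluded that the barrier should be that of an ordinary unactivated azide and alkyne pair. The cost should come mainly from bending the azide and the alkyne. The forecaster reasoned that C1 and N9 both carry substituents, so C1-N9 should be the longer contact at the transition state. It expected the shorter contact between the unsubstituted terminal carbon C2 and the terminal nitrogen N7.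

The source of energies and coordinates is OrbMol v2, which is a neural network potential. The potential aims to copy ωB97M-V/def2-TZVPD. A small network taught on like steps at the potential's target DFT level corrected both geometries and energies. For the energies that follow, gas-phase electronic energy is meant, measured from the complex of the two partners. The calculation arrives at a 25.9 kcal/mol barrier. The blind forecast of 22.0 kcal/mol for the barrier ended up 3.9 kcal/mol too low. For the step as a whole, the computed energies give a reaction energy of -65.4 kcal/mol between the two end minima. The barrier counts from a single arrangement and conformer of the partners, and a lower one may exist.

The geometry of the saddle point is the remaining question. For its description, GFN2-xTB supplied charges and Wiberg bond orders. The alkyne and the azide show a C2-C1 bond order of 2.58 in the transition structure and an N4-N7 bond order of 2.07. The forming bonds carry a C2-N7 bond order of 0.29 and a C1-N9 bond order of 0.24. The two new bonds of the ring appear with C2-N7 of length 1.35 Å in the path's last minimum and C1-N9 measuring 1.36 Å at the end of the path. The computed saddle point shows a C2-N7 separation of 2.12 Å. The guess of 2.00 Å for C2-N7 came out 0.12 Å too short. The other forming bond shows a C1-N9 distance of 2.13 Å in the transition structure. The guess of 2.20 Å for C1-N9 proved 0.07 Å too long.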